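Notes to self, starting at the reactant end of the path, where every bond still stands as drawn. The reactant is `C/[CH:7]=[CH:3]\[CH2:8][O:1][CH:2]=[CH2:5]`, the product `C[C@@H:7]([CH2:5][CH:2]=[O:1])[CH:3]=[CH2:8]`.

Reading the connectivity. O1 is bonded to two carbons: to C8, a methylene group, and to C2, which is one end of a vinyl group whose other end is C5. C8 is bonded to C3, and C3 is double-bonded to C7, which carries the methyl group. The chain C5, C2, O1, C8, C3, C7 holds six atoms, and its two ends are not bonded to each other in the reactant.

In the product they are. C5-C7 forms. O1-C8 breaks. The other four bonds of the chain shift as well: C2-O1 rises to a double bond, giving the aldehyde; C8-C3 rises to a double bond, giving the terminal vinyl group; C5-C2 drops to a single bond; C3-C7 drops to a single bond. C7 ends up as a stereocentre bearing methyl, vinyl, hydrogen and the methylene of the aldehyde arm. At the transition state the reacting atoms form a ring of six atoms, and its shape is a boat.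

Questions to carry along. Where on the path does the transition state lie? How high is it? Do the new carbon-carbon bond and the leaving carbon-oxygen bond change together, or one after the other?

Conventions, so I do not mix things up later: charges are IAO charges and bond orders are Wiberg bond orders in the IAO basis. For the energies, the level is B3LYP-D3(BJ)/def2-SVP in the gas phase and the energies are given in electronic energy, unless something else is named; a barrier is counted from the minimum at the reactant end of the path.

Now along the path. The thing to watch is the pair of distances at the two open ends of the six-atom ring, together with their bond orders. At the top of the profile the calculation gives this situation: at 40% of the stretch of the path in which the bonds change the electronic energy at B3LYP-D3(BJ)/def2-SVP in the gas phase is 32.6 kcal/mol above the minimum at the reactant end of the path, with C5-C7 at 2.48 Å (bond order 0.27), O1-C8 at 2.02 Å (0.36). As for its place, the transition state comes at 40% of the stretch of the path in which the bonds change.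

How high is that as a barrier? The calculation gives a 32.6 kcal/mol barrier in electronic energy above the minimum at the reactant end of the path at B3LYP-D3(BJ)/def2-SVP in the gas phase. A single-point energy on the same geometry gives a 38.6 kcal/mol barrier in electronic energy above the minimum at the reactant end of the path at ωB97M-V/def2-TZVP//B3LYP-D3(BJ)/def2-SVP in the gas phase.

Next, the product end. What to look at there: the distance of the two carbon ends, the separation of O1 from its former methylene partner, and the energy. In the calculation, at 99% of the stretch of the path in which the bonds change the electronic energy at B3LYP-D3(BJ)/def2-SVP in the gas phase is 1.2 kcal/mol above the minimum at the reactant end of the path, with C5-C7 at 1.68 Å (bond order 0.90), O1-C8 at 2.50 Å (0.02).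

That leaves the question of sequence between the two sigma bonds, which the calculation settles from the bond orders followed over the whole path: along the path C5-C7 lags behind O1-C8.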